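`C[N:5]([C:7](N)=O)[CH2:3]N`

C7-H3 has to be made, C3-H3 and N5-C7 have to be broken and C3-N5 has to gain double-bond character: which atoms carry these changes in `C[N:5]([C:7](N)=O)[CH2:3]N>>C/[N:5]=[CH:3]\N.N[CH:7]=O`, and what margin belongs on the barrier of a further step of this sort?

In this step, as in every member of its class, a carbon-hydrogen bond forms, a carbon-hydrogen bond breaks, a carbon-nitrogen bond breaks and a carbon-nitrogen single bond becomes a double bond; the members are steps that start from one molecule, all from two public data sets and recomputed here. The sorting looks at the changing bonds and at which of them share an atom, at nothing beyond in the molecule; the members hold up to 10 non-hydrogen atoms.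

The reactant `C[N:5]([CH2:3]N)[C:7](N)=O` is a urea with one nitrogen carrying two further groups. N5 is that nitrogen: it bears a methyl group, the carbonyl carbon C7 and the methylene carbon C3. C3 bears an amino group and two hydrogens besides N5, and H3 is one of these hydrogens. C7 bears the carbonyl oxygen and an amino group of its own besides N5. N5-C7 breaks, and the one molecule parts into two. C3-H3 breaks and C7-H3 forms, and C7 now bears the former H3 where N5 stood: this fragment is formamide, `N[CH:7]=O`. C3-N5 rises to a double bond, and C3, with one hydrogen left, and N5, with the methyl group as its other partner, belong to the amidine `C/[N:5]=[CH:3]\N`. At the saddle point, C3, N5, C7 and H3 form a ring of four atoms.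

The two barriers are taken from the minimum at the reactant end of the path; one level serves throughout, B3LYP-D3(BJ)/def2-SVP, for geometries and harmonic frequencies too; free energies are for an ideal gas at 1 atm, 298.15 K; in this class one molecule passes through the saddle point. Three terms lead from the electronic barrier to the free energy of activation: zero-point energy, thermal enthalpy, and minus the temperature times the entropy, each as a change. This step's barrier is 78.5 kcal/mol in electronic energy and 74.4 kcal/mol in free energy: a correction of -4.1 kcal/mol. Four in five of 83 counted steps of the class show a correction from -5.1 kcal/mol to -2.4 kcal/mol, median -3.5 kcal/mol; this step's correction lies inside that range. With only the electronic barrier of a further step in hand: take off 3.5 kcal/mol, keep 1.6 kcal/mol as margin; at least four of five counted steps lay inside. Here: 75.0 kcal/mol with the median correction, 74.4 kcal/mol by the calculation: 0.6 kcal/mol apart, inside the margin.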